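What did the forecaster have to go on? Only the drawn structures, the list of bonds that change, and the method and medium to be used. No energy, no length and no bond order was available to it.

What do the structures say? The reactant `C[CH:4]1OC(N)(O)[C:8]1(O)[OH:9]` holds a ring of four atoms: C4, a ring oxygen, a carbon that bears an amino and a hydroxyl group, and C8. C8 bears two hydroxyl groups, one of them O9 with H9. C4 bears a methyl group. In the product `C[CH2:4]OC(N)(O)[C:8](O)=[O:9]` the ring is open. C4-C8 breaks, O9-H9 breaks, and C4-H9 forms. C8-O9 rises to a double bond, so C8 belongs to a carboxylic acid group in the product. The reacting atoms C4, C8, O9 and H9 form a ring of four at the saddle point.

How did the forecaster reason toward a barrier? The forecaster reasoned that a hydrogen shift within four centres should be costly because the orbitals could not align well. It reasoned that the two hydroxyl groups on C8 would assist the growing carbonyl group, and that opening the small ring would make stretching the carbon-carbon bond cheaper. The methyl group on C4 was thought to give the carbon that receives the hydrogen only slight support. The forecaster concluded that the barrier should be a high one, but that it should stay below that of an unassisted shift of this kind.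

What did it picture at the saddle point? The forecaster pictured the hydrogen roughly in the middle of its transfer. It expected the oxygen-hydrogen bond to be stretched and the new carbon-hydrogen bond to be long. The forecaster judged that the transition state should be central.

What geometry does the calculation give? The saddle point shows C4-H9 at 1.50 Å and O9-H9 at 1.24 Å and C4-C8 at 2.01 Å at the transition state.

How far has each bond changed there? A word on the quantities: charges are IAO charges and bond orders are Wiberg bond orders in the IAO basis, at B3LYP-D3(BJ)/def2-SVP on the data set's geometries. On the new bond to hydrogen: C4-H9 stands at 27% of its change in bond order at the transition state. On the two breaking bonds: O9-H9 stands at 59% of its change in bond order, and C4-C8 stands at 59% of its change in bond order. For the three of them, on average the three forming and breaking bonds stand at 48% of their change in bond order. The calculation also gives a C8-O9 bond order of 1.14 and a synchronicity of 0.78 at the transition state.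

How high is the barrier? On the convention: what follows is electronic energy at B3LYP-D3/TZVP in the gas phase wherever nothing else is named, with each barrier counted from the reactant as the data set optimised it on its own. The saddle point and the energies, at B3LYP-D3/TZVP, come from the RGD1 data set, which assigned the saddle point to this reaction with a trained classifier and reports no path followed from it at a DFT level; ours, on the data set's geometries, are the bond orders and charges, at B3LYP-D3(BJ)/def2-SVP. The calculation gives a barrier of 70.1 kcal/mol in electronic energy at B3LYP-D3/TZVP in the gas phase (above the reactant as the data set optimised it on its own). For the two sides it gives a reaction energy of -17.1 kcal/mol in electronic energy at B3LYP-D3/TZVP in the gas phase (between the molecules of the two sides, each as the data set optimised it on its own). The way back has an 87.2 kcal/mol reverse barrier in electronic energy at B3LYP-D3/TZVP in the gas phase (above the product as the data set optimised it on its own).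

What became of each item? On the barrier: the blind forecast of 50.0 kcal/mol for the barrier in electronic energy at B3LYP-D3/TZVP in the gas phase (above the reactant as the data set optimised it on its own) came out 20.1 kcal/mol too low. On the new bond to carbon: the blind forecast of 1.45 Å for C4-H9 at the transition state came out 0.05 Å too short, which counts as a hit. On the breaking bond to oxygen: the forecast of 1.25 Å for O9-H9 came out 0.01 Å too long, which counts as a hit. On the position of the saddle point: the blind forecast that the transition state would be central holds: this is a central transition state.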